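The forecaster could see the two drawn structures, the list of bonds that change, and the level and medium of the calculation; it could see no energy, no length and no bond order. The reactant `C[C:5]1=C[C:3](N)=[CH:7][C:1]1=O` is a five-membered ring holding a carbonyl carbon C1, a methyl-bearing carbon C5 and an amino-bearing carbon C3, with the methine C7 between C3 and C1. In the product `C[C:5]1=C[C@@:3]1(N)[CH:7]=[C:1]=O` the ring has three members and C3 carries a side arm made of C7, C1 and the oxygen. Two bonds are exchanged in the drawing: C1-C5 breaks and C3-C5 forms. In the drawing C1-C7 rises to a double bond and C3-C7 drops to a single bond. The reacting atoms C1, C5, C3 and C7 make up a ring of four atoms at the transition state.

The forecaster reasoned that C5 would swing from C1 across to C3 in a single move. It reasoned that the amino group on C3 would push electrons and that the oxygen on C1 would pull them toward the new cumulated arm. The forecaster thought that the methyl group on C5 would help the departing bond a little. The forecaster judged that the three-membered ring and the cumulated arm would make the product costly, so the transition state should lie close to the product side. The forecaster pictured a breaking bond that would already be much stretched and a forming bond that would already be fairly short. The forecaster argued that the five-membered dienone would itself be somewhat destabilised, and it concluded that this would take something off a barrier expected to be high for a thermal ring contraction.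

The geometry of the saddle point comes before any energy. For the new bond the calculation gives C3-C5 at 1.87 Å at the transition state; the forecast of 1.95 Å for C3-C5 was 0.08 Å too long, which counts as a hit. For the bond being given up the calculation gives C1-C5 at 2.44 Å; the forecast of 2.15 Å for C1-C5 was 0.29 Å too short. The motion along the reaction coordinate is characterised by a single imaginary frequency of 461i cm-1.

The height of the saddle point needs a convention: unless something else is named, an energy here is an electronic energy at B3LYP-D3(BJ)/def2-SVP in the gas phase, and a barrier is counted from the minimum at the reactant end of the path. The calculation gives a barrier of 79.4 kcal/mol in electronic energy above the minimum at the reactant end of the path at B3LYP-D3(BJ)/def2-SVP in the gas phase; the blind forecast of 48.0 kcal/mol for the barrier in electronic energy above the minimum at the reactant end of the path at B3LYP-D3(BJ)/def2-SVP in the gas phase was 31.4 kcal/mol too low.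

The remaining question is where the saddle point stands along the change of bonding, and here by bond order is meant the Wiberg bond order in the IAO basis, by charge the IAO charge. The calculation gives a C3-C5 bond order of 0.51 at the transition state and a C1-C5 bond order of 0.16. In terms of progress, C3-C5 has covered 55% of the way to its product bond order, and C1-C5 has covered 84% of the way to its product bond order. On average the two forming and breaking bonds stand at 69% of their change in bond order. On the position of the transition state: the blind forecast that the transition state would be late holds: the transition state is late.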